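`CC(C)(C)[N+:6](=[CH2:2])[O-:1].Cl[C:9]#[CH:4]`

The bonds of this step change in a ring of five reacting atoms at the saddle point, O1, N6, C2, C9 and C4, and the reaction as drawn is `CC(C)(C)[N+:6](=[CH2:2])[O-:1].Cl[C:9]#[CH:4]>>CC(C)(C)[N:6]1[CH2:2][C:9](Cl)=[CH:4][O:1]1`. Two partners stand on the left. The nitrone `[CH2:2]=[N+:6]([O-:1])C(C)(C)C` carries a tert-butyl group on N6, a methylene end at C2 and an oxygen at O1; N6 bears the formal positive charge and O1 the formal negative one. Read along its chain, the nitrone offers three atoms in a row, O1, N6 and C2, with a double bond between C2 and N6 and a single bond between N6 and O1. The second partner, `[CH:4]#[C:9]Cl`, offers two atoms joined by a triple bond: C9, which bears the chlorine, and C4, which bears the hydrogen. The ends of the two units meet: C2 reaches C9, and O1 reaches C4. Three atoms and two atoms make five, so the product `CC(C)(C)[N:6]1[CH2:2][C:9](Cl)=[CH:4][O:1]1` is a five-membered ring. Going round it, O1 is bonded to N6, N6 to C2, C2 to C9, C9 to C4 and C4 back to O1. C2-C9 and O1-C4 form in the same step. C2-N6 drops to a single bond, and C9-C4 drops to a double bond, the one double bond of the ring. The formal charges of N6 and O1 are gone from the product as drawn. The chlorine stays on C9, the hydrogen on C4 and the tert-butyl group on N6, and C2 keeps its two hydrogens as a ring methylene between N6 and C9. How high is the barrier to this step? Energies are electronic, at B3LYP-D3(BJ)/def2-SVP; the barrier is counted from the complex of the two partners; each number in a solvent rests on single points at the gas-phase geometries and is set against the gas phase; 0.5 kcal/mol or less counts as about the same. For the step the calculation gives a barrier of 16.3 kcal/mol in the gas phase. For acetonitrile, the conductor-like model raises the barrier by 1.2 kcal/mol; SMD lowers it by 0.1 kcal/mol: the second counts as about the same as in the gas phase. For toluene, the conductor-like model raises the barrier by 0.7 kcal/mol; SMD lowers it by 0.3 kcal/mol: the second counts as about the same as in the gas phase. Acetonitrile and toluene leave the barrier about where the other does, 0.5 kcal/mol apart, both in the conductor-like model. Charges are IAO charges. The labelled atoms are O1, N6 and C2 of the nitrone and C9 and C4 of its partner: C2-C9 and O1-C4 form at them, C2-N6 drops to a single bond, C9-C4 drops to a double bond, and N6-O1 is drawn single on both sides. Signs aside, the labelled atoms bear 0.28 e less charge at the transition state than at the reactant end of the path. Take 100 steps computed alike whose labelled atoms bear over 0.10 e less charge, signs aside, at the transition state: acetonitrile in the conductor-like model lowers the barrier in 31 of them, leaves it about the same in 36 and raises it in 33; this step is among the 33 with the higher barrier; in SMD acetonitrile leaves this step's barrier about the same.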